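Start with what sits at the reacting atoms in the drawing: `CC[C:2](CC)=[N+:9](C)[BH-:4](C)C>>CC[CH:2](CC)[N:9](C)[B:4](C)C`. C2 carries two ethyl groups, each joined through its methylene carbon, plus a double bond to N9, and it bears no hydrogen. N9 carries a methyl group and B4, and B4 carries two methyl groups and H4. As drawn, from left to right, this step is a hydride shift from boron to carbon in the Lewis adduct of a borane and an imine. The step starts from the Lewis adduct of the borane and the imine, and the B-N bond stays; the saddle point and the path are computed here for that adduct alone, in the gas phase. In the reactant the formal charges sit on neighbouring atoms, plus on N9 and minus on B4. B4 has four neighbours, while C2 and N9 have three each. H4 is the one hydrogen on B4, and its new partner is C2, two bonds away from B4 along the chain through N9. The H4-C2 bond forms, the B4-H4 bond breaks, and C2-N9 drops to a single bond. Both formal charges are gone in the product, where C2 has four neighbours, the former H4 among them, and B4 has three. Measured from the reactant at its lowest located minimum, the two barriers share one level, B3LYP-D3(BJ)/def2-SVP in the gas phase, which also gave geometries and harmonic frequencies; in this class one molecule passes through the saddle point. At absolute zero the vibrations still hold energy, the zero-point energy; its change up to the saddle point corrects the electronic barrier. This step's correction, -1.7 kcal/mol, is the barrier with zero-point energy, 24.5 kcal/mol, less the electronic barrier, 26.2 kcal/mol. The class is counted over 108 steps: their median correction is -1.4 kcal/mol, and four in five of them fall between -1.7 kcal/mol and -0.9 kcal/mol; the step told here lies at the lower end of that range. The rule to carry over: electronic barrier less 1.4 kcal/mol gives the barrier with zero-point energy, within 0.5 kcal/mol for at least four in five counted steps. Here: 24.8 kcal/mol with the median correction, 24.5 kcal/mol by the calculation: 0.3 kcal/mol apart, inside the margin.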